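Look first at what hangs on the reacting carbons in `CCO[C:6](/[CH:8]=[CH:7]/COC[CH:5]=[CH2:4])=[CH2:2]>>CCO[C:6]1=[CH:8][C@@H:7]2COC[C@@H:5]2[CH2:4][CH2:2]1`. C6 carries the ethoxy group and, next to it, the methylene end C2. C4 is the other methylene end, on the alkene. C7 and C5 are the inner carbons, and a three-atom chain with an ether oxygen in the middle ties them to each other. C8 sits between C6 and C7 and carries a hydrogen. Two bonds form, C2-C4 and C7-C5. C8-C6 rises to a double bond, while C7-C8, C6-C2 and C5-C4 each drop to a single bond. As drawn, the product holds a six-membered carbon ring fused to a five-membered ring that contains the oxygen.

The step drawn here, read from left to right, is an intramolecular Diels-Alder reaction.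

The forecaster reasoned that the ethoxy group on C6 would make C2 the most nucleophilic end of the diene. It reasoned that C2 would reach for the open end C4 first, so C2-C4 should change before C7-C5. The forecaster argued that closing the five-membered ring through the tether should keep C7 and C5 apart for longer. The forecaster expected a single event through one saddle, with no intermediate on the way. The forecaster thought the terminal alkene would be a poor partner, but the tether and the ethoxy-bearing diene should ease the climb. It expected the saddle to stand roughly midway between reactant and product.

Now to the calculation. Unless the sentence names something else, read every energy as electronic energy at B3LYP-D3(BJ)/def2-SVP in the gas phase and every barrier as measured from the minimum at the reactant end of the path. The bond orders are of Wiberg's kind, in the IAO basis.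

The two bonds to watch are C7-C5 and C2-C4. 2% into the stretch of the path in which the bonds change, the electronic energy at B3LYP-D3(BJ)/def2-SVP in the gas phase stands at 8.5 kcal/mol above the minimum at the reactant end of the path; C7-C5 is 2.66 Å long (bond order 0.05), C2-C4 is 2.69 Å long (0.07).

Where does the transition state lie? The transition state lies at 45% of the stretch of the path in which the bonds change. The height of that saddle comes out as a barrier of 25.3 kcal/mol above the minimum at the reactant end of the path, in electronic energy at ωB97M-V/def2-TZVP//B3LYP-D3(BJ)/def2-SVP in the gas phase. The path's own figure is a barrier of 19.5 kcal/mol above the minimum at the reactant end of the path, in electronic energy at B3LYP-D3(BJ)/def2-SVP in the gas phase. The blind forecast of 22.0 kcal/mol for the barrier in electronic energy above the minimum at the reactant end of the path at B3LYP-D3(BJ)/def2-SVP in the gas phase came out 2.5 kcal/mol too high.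

Turning to position, the blind forecast that the transition state would be central does not hold: early or late is judged here by the bond orders: on average the two forming bonds have come 36% of their way at the transition state (early under 40%, late over 60%), which makes it early; the place on the way, in per cent of the stretch, is a second measure.

C2-C4 has made half of its change by 50% of the stretch of the path in which the bonds change; C7-C5 has made half of its change by 56% of that stretch. The blind forecast that C2-C4 would change before C7-C5 along the path has these numbers leaning in its favour: they put C2-C4 ahead, though not by enough on every measure for a firm call. The forecast that the path would run in one stage holds: the path runs in one stage.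

Past the saddle, C7-C5 and C2-C4 are the bonds to read again. 74% into the stretch of the path in which the bonds change, the electronic energy at B3LYP-D3(BJ)/def2-SVP in the gas phase stands at 3.5 kcal/mol above the minimum at the reactant end of the path; C7-C5 is 1.99 Å long (bond order 0.73), C2-C4 is 1.86 Å long (0.84).

At 74% of that stretch the path is not yet at its end: the energy there lies 41.7 kcal/mol above the minimum at the product end of the path. The step has a reaction energy of -38.2 kcal/mol between the minima at the two ends of the path, in electronic energy at B3LYP-D3(BJ)/def2-SVP in the gas phase.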